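`COC(=O)[CH:9]=[N+:4]=[N-:6].C[C:7](C1CC1)=[S:2]`

The ring of five reacting atoms in which the bonds change is C9, N4, N6, C7 and S2, and the reaction as drawn shows how it closes: `COC(=O)[CH:9]=[N+:4]=[N-:6].C[C:7](C1CC1)=[S:2]>>COC(=O)[C@@H:9]1[N:4]=[N:6][C@@:7](C)(C2CC2)[S:2]1`. C9 carries the ester group and one hydrogen, and it is bonded to N4, which is bonded to the terminal N6. C7 carries a methyl group and a cyclopropyl ring, and its double bond goes to S2. As drawn, from left to right, this step is a 1,3-dipolar cycloaddition of a diazo compound to a thiocarbonyl group.

Which bonds does this ring need? Read from the structures, C9-S2 forms and N6-C7 forms. C9-N4 drops to a single bond, and S2-C7 drops to a single bond. The product is a five-membered ring of one sulfur, two nitrogen and two carbon atoms.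

How high is the barrier to this change? The word needs a convention before it can carry a number. Here, barriers are counted from the separated molecules; unless something else is named they are given in electronic energy, in the gas phase, at ωB97M-V/def2-TZVP//B3LYP-D3(BJ)/def2-SVP. On that footing, the saddle point has a 12.1 kcal/mol barrier in electronic energy above the separated molecules at ωB97M-V/def2-TZVP//B3LYP-D3(BJ)/def2-SVP in the gas phase.

What happens once vibrations enter? Zero-point energy is the vibrational energy that a molecule keeps even in its lowest state. With that term, the step has a 13.1 kcal/mol barrier in electronic energy with zero-point energy above the separated molecules at ωB97M-V/def2-TZVP//B3LYP-D3(BJ)/def2-SVP in the gas phase. Going from electronic energy to electronic energy with zero-point energy at B3LYP-D3(BJ)/def2-SVP in the gas phase moves the barrier, counted from the separated molecules, by 1.0 kcal/mol, which counts as about the same.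

What does enthalpy make of the same saddle point? The calculation arrives at a 12.7 kcal/mol barrier in enthalpy above the separated molecules at ωB97M-V/def2-TZVP//B3LYP-D3(BJ)/def2-SVP in the gas phase. Going from electronic energy to enthalpy at B3LYP-D3(BJ)/def2-SVP in the gas phase moves the barrier, counted from the separated molecules, by 0.6 kcal/mol, which counts as about the same.

And free energy? The same saddle point now carries a 26.2 kcal/mol barrier in free energy (harmonic, 1 atm) above the separated molecules at ωB97M-V/def2-TZVP//B3LYP-D3(BJ)/def2-SVP in the gas phase. Going from electronic energy to free energy (harmonic, 1 atm) at B3LYP-D3(BJ)/def2-SVP in the gas phase raises the barrier, counted from the separated molecules, by 14.1 kcal/mol.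

Does the handling of the low modes alter that number? The computed value becomes a 27.0 kcal/mol barrier in free energy (low modes after Grimme, 1 atm) above the separated molecules at ωB97M-V/def2-TZVP//B3LYP-D3(BJ)/def2-SVP in the gas phase. Going from electronic energy to free energy (low modes after Grimme, 1 atm) at B3LYP-D3(BJ)/def2-SVP in the gas phase raises the barrier, counted from the separated molecules, by 14.9 kcal/mol.

What does the standard state do? Both treatments of the low modes can be restated for it. The harmonic treatment comes to a 24.3 kcal/mol barrier in free energy (harmonic, 1 M) above the separated molecules at ωB97M-V/def2-TZVP//B3LYP-D3(BJ)/def2-SVP in the gas phase. Going from electronic energy to free energy (harmonic, 1 M) at B3LYP-D3(BJ)/def2-SVP in the gas phase raises the barrier, counted from the separated molecules, by 12.2 kcal/mol. The other treatment comes to a 25.1 kcal/mol barrier in free energy (low modes after Grimme, 1 M) above the separated molecules at ωB97M-V/def2-TZVP//B3LYP-D3(BJ)/def2-SVP in the gas phase. Going from electronic energy to free energy (low modes after Grimme, 1 M) at B3LYP-D3(BJ)/def2-SVP in the gas phase raises the barrier, counted from the separated molecules, by 13.0 kcal/mol.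

Where does the step lead?

The path has a -18.0 kcal/mol reaction energy in electronic energy between the minima at the two ends of the path at ωB97M-V/def2-TZVP//B3LYP-D3(BJ)/def2-SVP in the gas phase.

The path also has a -9.8 kcal/mol reaction energy in electronic energy between the minima at the two ends of the path at B3LYP-D3(BJ)/def2-SVP in the gas phase.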